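`CC(=O)[C:4](C)=[N+:2]=[N-:8].COC[C:5](C)=[S:7]`

All right, let us begin with what hangs on the reacting atoms. C4 carries a methyl group and an acetyl group. It is doubly bonded to N2, which has a positive formal charge and is doubly bonded in turn to N8, with its negative formal charge. On the other molecule, C5 carries a methyl group and a methoxymethyl group, and it is doubly bonded to S7. Neither reacting carbon bears a hydrogen. Here is the step on the board: `CC(=O)[C:4](C)=[N+:2]=[N-:8].COC[C:5](C)=[S:7]>>COC[C@:5]1(C)[N:8]=[N:2][C@@:4](C)(C(C)=O)[S:7]1`. The step drawn here, read from left to right, is a 1,3-dipolar cycloaddition of a diazo compound to a thiocarbonyl group.

Reading across, we see two new bonds, C4-S7 and N8-C5, and a ring of five atoms closes, with C4, S7, C5, N8 and N2 in it. C4-N2 drops to a single bond. S7-C5 drops to a single bond. In the drawn product, C4 and C5 each have four neighbours, and each is a stereocentre.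

Now for our questions. How high is the barrier of this step? From which point on the path do we count it? How far does the number move when we keep the geometries and change the method, and when we surround the molecules with a continuum solvent?

Here the level is ωB97M-V/def2-TZVP//B3LYP-D3(BJ)/def2-SVP in the gas phase, energies are told in electronic energy and a barrier is measured from the separated molecules, save where something else is named. The calculation gives a 9.1 kcal/mol barrier in electronic energy above the separated molecules at ωB97M-V/def2-TZVP//B3LYP-D3(BJ)/def2-SVP in the gas phase.

The two partners also form a complex, and that minimum is a second starting point. From there we have a 14.7 kcal/mol barrier in electronic energy above the complex of the two partners at ωB97M-V/def2-TZVP//B3LYP-D3(BJ)/def2-SVP in the gas phase.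

How far apart do the two zeros lie? We turn to the level of the geometries for that. Counted from the complex of the two partners the barrier in electronic energy at B3LYP-D3(BJ)/def2-SVP in the gas phase is 7.3 kcal/mol higher than counted from the separated molecules. The depth of the complex is no sharp number here: in a double-zeta basis close partners borrow each other's basis functions, and that lowers both the complex and the transition state by a few kcal/mol against the separated molecules.

Now we hold the geometries still and change the method. On the geometries optimised at B3LYP-D3(BJ)/def2-SVP, the saddle point's and those of the minima on both sides, the barrier in electronic energy above the separated molecules in the gas phase comes to 5.4 kcal/mol at B3LYP-D3(BJ)/def2-SVP, 8.1 kcal/mol at M06-2X/6-311+G(d,p), 10.7 kcal/mol at M06-2X/def2-TZVP, 4.5 kcal/mol at PBE0-D3(BJ)/def2-SVP and 9.1 kcal/mol at ωB97M-V/def2-TZVP.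

We take the shifts one at a time. Going from B3LYP-D3(BJ)/def2-SVP to M06-2X/6-311+G(d,p)//B3LYP-D3(BJ)/def2-SVP, in electronic energy in the gas phase, raises the barrier, counted from the separated molecules, by 2.7 kcal/mol. Going from B3LYP-D3(BJ)/def2-SVP to M06-2X/def2-TZVP//B3LYP-D3(BJ)/def2-SVP, in electronic energy in the gas phase, raises the barrier, counted from the separated molecules, by 5.3 kcal/mol. Going from B3LYP-D3(BJ)/def2-SVP to PBE0-D3(BJ)/def2-SVP//B3LYP-D3(BJ)/def2-SVP, in electronic energy in the gas phase, moves the barrier, counted from the separated molecules, by 0.9 kcal/mol: the two values count as about the same.

Last come the continuum solvents, with two models for each. We begin with the one solvent: at B3LYP-D3(BJ)/def2-SVP, in electronic energy, a conductor-like polarizable continuum model of acetonitrile in place of the gas phase raises the barrier, counted from the separated molecules, by 1.3 kcal/mol, and at B3LYP-D3(BJ)/def2-SVP, in electronic energy, the SMD (solvation model based on density) continuum model of acetonitrile in place of the gas phase moves the barrier, counted from the separated molecules, by 1.0 kcal/mol: the two values count as about the same. The other solvent comes next: at B3LYP-D3(BJ)/def2-SVP, in electronic energy, a conductor-like polarizable continuum model of toluene in place of the gas phase moves the barrier, counted from the separated molecules, by 0.7 kcal/mol: the two values count as about the same, and at B3LYP-D3(BJ)/def2-SVP, in electronic energy, the SMD (solvation model based on density) continuum model of toluene in place of the gas phase moves the barrier, counted from the separated molecules, by 0.9 kcal/mol: the two values count as about the same.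

Where does the step lead?

The step shows a -23.0 kcal/mol reaction energy in electronic energy between the minima at the two ends of the path at ωB97M-V/def2-TZVP//B3LYP-D3(BJ)/def2-SVP in the gas phase. The path shows a -15.5 kcal/mol reaction energy in electronic energy between the minima at the two ends of the path at B3LYP-D3(BJ)/def2-SVP in the gas phase.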